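The question: how does the rearrangement `[H]/N=[C:5](/N)[NH:6][C:1]1(C)C[CH2:8]1>>[H]/N=[C:5](/N)[CH2:8]C/[C:1](C)=[N:6]\[H]` run, and how high is its barrier?

The reactant holds a three-membered carbon ring. C1 is one of its atoms and carries a methyl group and the nitrogen N6. C8 is a methylene group of the ring and is bonded to C1. The third ring atom is an unlabelled methylene group, and in the product it stands in the chain between C1 and C8. N6 links C1 to C5, and C5 carries an amino group and an imine group. In the drawn product C8 is bonded to C5, which keeps its amino and imine groups, and C1 carries its methyl group and a double bond to N6. C8-C5 forms, C1-C8 breaks, N6-C5 breaks and C1-N6 rises to a double bond.

From these structures one would expect the lone pair on N6 to push into C1 while C1-C8 stretches. That should leave C1 iminium-like and C8 carbanion-like. C8 should then swing onto C5, and N6-C5 should then let go. The forecaster reasoned that C1-C8 would have to stretch before C8 could reach C5, so it expected C1-C8 to change before N6-C5. The forecaster pictured two stages on the path: ring opening, then a change of partners at C5. The forecaster judged that the transition state would lie midway. The forecaster reasoned that the barrier would be set by breaking the ring bond against partial help from the lone pair.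

The path itself comes next. What follows is electronic energy at B3LYP-D3(BJ)/def2-SVP in the gas phase wherever nothing else is named, with each barrier counted from the minimum at the reactant end of the path. The bond orders are of Wiberg's kind, in the IAO basis.

Take C8-C5, C1-C8 and N6-C5 on the climb. 24% into the stretch of the path in which the bonds change, the electronic energy at B3LYP-D3(BJ)/def2-SVP in the gas phase stands at 62.7 kcal/mol above the minimum at the reactant end of the path; C8-C5 is 2.33 Å long (bond order 0.08), C1-C8 is 1.79 Å long (0.75), N6-C5 is 1.56 Å long (0.89).

Where does the transition state lie? The transition state comes at 53% of the stretch of the path in which the bonds change. The blind forecast that the transition state would be central holds: judged by how far the bond changes have come at the transition state, 56% on average (under 40% early, over 60% late), the transition state is central; the per cent of the stretch says where it lies on the way, which is another measure.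

Now the height of that point. The calculation gives a barrier in electronic energy above the minimum at the reactant end of the path at ωB97M-V/def2-TZVP//B3LYP-D3(BJ)/def2-SVP in the gas phase that comes to 97.6 kcal/mol. The path itself carries a barrier in electronic energy above the minimum at the reactant end of the path at B3LYP-D3(BJ)/def2-SVP in the gas phase that comes to 95.6 kcal/mol. The blind forecast of 37.0 kcal/mol for the barrier in electronic energy above the minimum at the reactant end of the path at B3LYP-D3(BJ)/def2-SVP in the gas phase came out 58.6 kcal/mol too low.

Do the bonds change together or one after the other? The blind forecast that C1-C8 would change before N6-C5 along the path stays open: the calculation does not settle it. There remains the number of stages. The forecast that the path would run in two stages does not hold: the path has a single stage.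

The bonds to look at now are C8-C5, C1-C8 and N6-C5. 100% into the stretch of the path in which the bonds change, the electronic energy at B3LYP-D3(BJ)/def2-SVP in the gas phase stands at 36.6 kcal/mol above the minimum at the reactant end of the path; C8-C5 is 1.71 Å long (bond order 0.90), C1-C8 is 2.20 Å long (0.03), N6-C5 is 2.29 Å long (0.05).

At 100% of that stretch the path is not yet at its end: the energy there lies 44.4 kcal/mol above the minimum at the product end of the path. The step comes with a -7.8 kcal/mol reaction energy in electronic energy between the minima at the two ends of the path at B3LYP-D3(BJ)/def2-SVP in the gas phase.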